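`N#C[C:2]([C:3]1=[C:4]([CH3:1])CCCC1)=[O:9]`

The carbonyl carbon C2 carries the cyano group and the oxygen O9, and it is bonded to the ring carbon C3. C3 is double-bonded to C4 in a six-membered ring, and C4 carries the methyl carbon C1 with its hydrogen H1. The step is drawn as `N#C[C:2]([C:3]1=[C:4]([CH3:1])CCCC1)=[O:9]>>N#C/[C:2](=[C:3]1\CCCC[C:4]1=[CH2:1])[OH:9]`. As drawn, H1-C1 breaks and H1-O9 forms. C1-C4 rises to a double bond, and C3-C2 rises to a double bond. C4-C3 drops to a single bond, and C2-O9 drops to a single bond.

The step drawn here, read from left to right, is a [1,5] sigmatropic shift of hydrogen from a methyl group, cis to the carbonyl group, to the oxygen of an enone or enal, giving a dienol.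

From these structures the forecaster reasoned that a strong carbon-hydrogen bond had to be well broken before the oxygen-hydrogen bond was well formed. The forecaster thought the hydrogen had to travel across a fairly long span. The forecaster expected the cyano group on C2 to ease the shift somewhat by withdrawing electron density. The forecaster assumed that the ring frame would hold C1 reasonably near O9.

For the energy of the reaction, the forecaster reasoned that trading a carbonyl group for a carbon-carbon double bond and an oxygen-hydrogen bond should cost energy. The forecaster argued that conjugation of the hydroxyl with the cyano group and the extended diene should give some of that back, but was mistaken about the cyano group, which shares C2 with the hydroxyl and is only cross-conjugated with it. The forecaster thought the less substituted exocyclic methylene would cost some stability. The forecaster concluded that the step should be moderately endothermic.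

The level is ωB97M-V/def2-TZVP//B3LYP-D3(BJ)/def2-SVP in the gas phase, the energies are given in electronic energy and a barrier is counted from the reactant at its lowest located minimum, unless something else is named. The climb to the saddle point comes to a barrier of 31.0 kcal/mol above the reactant at its lowest located minimum, in electronic energy at ωB97M-V/def2-TZVP//B3LYP-D3(BJ)/def2-SVP in the gas phase. For the barrier, the blind forecast of 37.0 kcal/mol for the barrier in electronic energy above the reactant at its lowest located minimum at ωB97M-V/def2-TZVP//B3LYP-D3(BJ)/def2-SVP in the gas phase proved 6.0 kcal/mol too high.

Where is the count to start? The path has its own end on the reactant side, and the calculation finds a barrier of 31.0 kcal/mol above the minimum at the reactant end of the path, in electronic energy at ωB97M-V/def2-TZVP//B3LYP-D3(BJ)/def2-SVP in the gas phase.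

The next question is the level of theory. Turning to it, one set of structures, the saddle point and the minima on both sides as optimised at B3LYP-D3(BJ)/def2-SVP, gives a barrier in electronic energy above the reactant at its lowest located minimum in the gas phase of 27.5 kcal/mol at B3LYP-D3(BJ)/def2-SVP, 31.3 kcal/mol at B3LYP/6-31G(d), 26.3 kcal/mol at PBE0-D3(BJ)/def2-TZVP, 30.0 kcal/mol at ωB97X-D/def2-SVP and 31.0 kcal/mol at ωB97M-V/def2-TZVP. Three shifts can be read against the geometry's own level. Set against B3LYP-D3(BJ)/def2-SVP, B3LYP/6-31G(d)//B3LYP-D3(BJ)/def2-SVP raises the barrier, counted from the reactant at its lowest located minimum, by 3.8 kcal/mol; both barriers are in electronic energy in the gas phase. In the second comparison, set against B3LYP-D3(BJ)/def2-SVP, PBE0-D3(BJ)/def2-TZVP//B3LYP-D3(BJ)/def2-SVP lowers the barrier, counted from the reactant at its lowest located minimum, by 1.2 kcal/mol; both barriers are in electronic energy in the gas phase. In the third, set against B3LYP-D3(BJ)/def2-SVP, ωB97X-D/def2-SVP//B3LYP-D3(BJ)/def2-SVP raises the barrier, counted from the reactant at its lowest located minimum, by 2.5 kcal/mol; both barriers are in electronic energy in the gas phase.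

The step ends with a 7.3 kcal/mol reaction energy between the minima at the two ends of the path, in electronic energy at ωB97M-V/def2-TZVP//B3LYP-D3(BJ)/def2-SVP in the gas phase. The calculation also holds a 7.3 kcal/mol reaction energy between the reactant and the product, each at its lowest located minimum, in electronic energy at ωB97M-V/def2-TZVP//B3LYP-D3(BJ)/def2-SVP in the gas phase. The optimised structures yield an 8.5 kcal/mol reaction energy between the minima at the two ends of the path, in electronic energy at B3LYP-D3(BJ)/def2-SVP in the gas phase. The blind forecast of 9.0 kcal/mol for the reaction energy in electronic energy between the reactant and the product, each at its lowest located minimum at ωB97M-V/def2-TZVP//B3LYP-D3(BJ)/def2-SVP in the gas phase proved 1.7 kcal/mol too high, which counts as a hit.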